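Which way round does the aldehyde's carbonyl add across the fluorinated diene, and how high is the barrier on each path?

Let us begin with the drawings. The diene is `C[C:2](=[CH2:3])[C:5](F)=[CH2:6]`. C2 carries a methyl group and is bonded to the methylene end C3, while C5 carries the fluorine and is bonded to the other methylene end, C6. The aldehyde is `Fc1ccc(C[CH:9]=[O:1])cc1`. Its carbon C9 carries a hydrogen and a methylene group leading to a fluorophenyl ring, and O1 is its carbonyl oxygen.

There are two ways to place C9 and O1 across the two methylene ends. Paths 3 and 4 form C6-C9 and C3-O1, as drawn here for path 4: `C[C:2](=[CH2:3])[C:5](F)=[CH2:6].Fc1ccc(C[CH:9]=[O:1])cc1>>C[C:2]1=[C:5](F)[CH2:6][C@H:9](Cc2ccc(F)cc2)[O:1][CH2:3]1`. Paths 1 and 2 form C3-C9 and C6-O1, as drawn here for path 1: `C[C:2](=[CH2:3])[C:5](F)=[CH2:6].Fc1ccc(C[CH:9]=[O:1])cc1>>C[C:2]1=[C:5](F)[CH2:6][O:1][C@H:9](Cc2ccc(F)cc2)[CH2:3]1`. Either way a new ring of six atoms closes. C2-C5 rises to a double bond, C2-C3 and C5-C6 drop to single bonds, and C9-O1 drops to a single bond. Within each pair the products computed are mirror images, but the hand at C9 is arbitrary, since each path gives both enantiomers. At the transition state the reacting atoms form a ring of six atoms, endo on paths 1 and 3 and exo on paths 2 and 4.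

What might one anticipate from these structures? The forecaster thought that the choice would be decided by which methylene end was the more nucleophilic. The forecaster reasoned that the methyl group on C2 would push electron density onto C3. It reasoned that the fluorine on C5 would leave C6 comparatively impoverished, which is probably mistaken, since a fluorine lone pair pushes π density onto the far carbon of the double bond. The forecaster expected that paths 1 and 2 would have clearly lower barriers than paths 3 and 4. Within each pair it expected that the endo path would lie slightly below the exo path. The forecaster expected that the barriers would rise in the order path 1, path 2, path 3, path 4.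

Unless something else is named, an energy here is an electronic energy at ωB97M-V/def2-TZVP on geometries from B3LYP-D3(BJ)/def2-SVP in the gas phase and a barrier is counted from the separated molecules. On the barriers themselves, the blind forecast that the barriers would rise in the order path 1, path 2, path 3 and path 4 does not hold: in rising order of the barrier in electronic energy above the separated molecules at ωB97M-V/def2-TZVP//B3LYP-D3(BJ)/def2-SVP in the gas phase: path 3, 22.8 kcal/mol; path 4, 23.9 kcal/mol; path 2, 26.5 kcal/mol, and path 1, 27.2 kcal/mol, about the same.

Now to the saddle points, and how far each new bond has come. By bond order is meant the Wiberg bond order in the IAO basis, at B3LYP-D3(BJ)/def2-SVP. The transition state is central in all four paths.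

The optimised saddle point of path 3 has C6-C9 at 1.96 Å and C3-O1 at 2.13 Å at the transition state of path 3. C6-C9 stands at 52% of its change in bond order, and C3-O1 stands at 31% of its change in bond order.

Path 4 forms the same two bonds. The computed structure there has C6-C9 at 2.00 Å and C3-O1 at 2.09 Å at the transition state of path 4. At the transition state of path 4, C3-O1 is less advanced than C6-C9.

Set these two paths next to each other. In the calculation, the barrier in electronic energy above the separated molecules at ωB97M-V/def2-TZVP//B3LYP-D3(BJ)/def2-SVP in the gas phase of path 3 lies 1.1 kcal/mol below that of path 4. Path 3 is favoured over path 4, of the paths computed.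

Turn to the other pair, where C9 bonds to C3. The saddle point of path 1 has C3-C9 at 1.96 Å and C6-O1 at 2.10 Å at the transition state of path 1. C3-C9 stands at 52% of its change in bond order, and C6-O1 stands at 33% of its change in bond order.

On path 2 the computed structure has C3-C9 at 1.98 Å and C6-O1 at 2.09 Å at the transition state of path 2. At the transition state of path 2, C3-C9 is further along than C6-O1.

Now the reaction energies of the four paths. In rising order of the reaction energy in electronic energy between the separate, relaxed molecules of the two sides at ωB97M-V/def2-TZVP//B3LYP-D3(BJ)/def2-SVP in the gas phase: path 3, -29.2 kcal/mol, and path 4, -28.9 kcal/mol, about the same; path 1, -27.8 kcal/mol, and path 2, -27.6 kcal/mol, about the same. The small gap in reaction energy within each pair can only come from the conformers computed. Does the reaction energy go along with the barrier here? Among the four paths, in every pair that differs in both, the lower barrier in electronic energy above the separated molecules at ωB97M-V/def2-TZVP//B3LYP-D3(BJ)/def2-SVP in the gas phase goes with the lower reaction energy between the separate, relaxed molecules of the two sides; in one further pair the barrier differs though the reaction energy does not.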